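`C/[N+:6]([CH2-:5])=[CH:8]/[C:7](C)=[O:3].CO[C:10]#[CH:9]>>CO[C:10]1=[CH:9][C@H:8]([C:7](C)=[O:3])[N:6](C)[CH2:5]1`

`C/[N+:6]([CH2-:5])=[CH:8]/[C:7](C)=[O:3].Cl[C:10]#[CH:9]>>C[N:6]1[CH2:5][C:10](Cl)=[CH:9][C@H:8]1[C:7](C)=[O:3]`

The pair shown is made of two reactions of a single class: from left to right as drawn, a 1,3-dipolar cycloaddition of an azomethine ylide to an alkyne each time.

In both the methoxy member and the chloro member, the left-hand side holds the same azomethine ylide. Its N6 carries a formal positive charge, a methyl group and a double bond to C8; its C5 is a methylene end with a formal negative charge, bonded to N6; and its C8 bears an acetyl group, built on C7 and O3. Beside the ylide stands an alkyne, with a triple bond between C9, which bears a hydrogen atom, and C10. The right-hand side of each reaction is one neutral molecule, a five-membered ring of N6, C5, C10, C9 and C8, with a stereocentre at C8. It has two bonds that the left-hand side lacks: C8-C9 and C5-C10. Gone are the triple bond between C9 and C10, now a double bond, the double bond between N6 and C8, now a single bond, and the formal charges on N6 and C5. The members differ in one group: a methoxy group, bound through its oxygen, in the methoxy member, and a chloro group in the chloro member. On each side it stands on an atom whose bonds change: on the alkyne carbon C10 at the left, and on the ring carbon C10, bonded to C5, at the right.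

The four reaction energies are electronic energies, computed for the gas phase; the four numbers rest on the structures optimised at B3LYP-D3(BJ)/def2-SVP; reaction energies are ranked with their signs, the more negative being the lower, and not ranked at 1.0 kcal/mol or less apart; right-hand side less left-hand side, taken between the separate, relaxed molecules of the two sides: that is either member's reaction energy.

Taken at B3LYP/def2-SVP, the reaction energy is -71.9 kcal/mol in the methoxy member's case and -68.6 kcal/mol in the chloro member's: a difference of 3.3 kcal/mol, and the methoxy member lies lower.

The methoxy member's reaction energy at B3LYP-D3(BJ)/def2-SVP amounts to -78.8 kcal/mol, the chloro member's to -75.4 kcal/mol: a difference of 3.4 kcal/mol, and the methoxy member lies lower.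

Subtracting the methoxy member's reaction energy from the chloro member's gives the energy of a formal exchange: the chloro member's reaction forwards, the methoxy member's backwards.

The methoxy member's reaction energy shifts by -6.9 kcal/mol between B3LYP/def2-SVP and B3LYP-D3(BJ)/def2-SVP; the chloro member's shifts by -6.8 kcal/mol; the difference was +3.3 kcal/mol and becomes +3.4 kcal/mol: a change of 0.1 kcal/mol.

The count for this class covers 545 pairs built from 374 reactions: this change of level shifts a reaction energy by 7.2 kcal/mol and the difference within a pair by 0.6 kcal/mol, median sizes; in eight pairs out of ten the difference changes by at most 1.1 kcal/mol; of 483 pairs with a lower member at B3LYP/def2-SVP, that member is still the lower at B3LYP-D3(BJ)/def2-SVP in 462, the other one in none, and the call is too close in 21; that count includes this pair.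

On a further pair from this class, take the difference at B3LYP-D3(BJ)/def2-SVP to be its value at B3LYP/def2-SVP: within 1.1 kcal/mol of that value eight times out of ten; of the 483 ranked pairs the ranking survives in 462; single reaction energies are shifted at least twice as much, 7.2 kcal/mol against 0.6 kcal/mol in the median; whether either level is right in itself, these counts do not say.

The rule, applied to this pair, misses by 0.1 kcal/mol, within the 1.1 kcal/mol allowed; and the methoxy member keeps the lower reaction energy from B3LYP/def2-SVP to B3LYP-D3(BJ)/def2-SVP.

How often such an estimate holds was counted on some computed cases of the class; for further cases it may hold less often.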